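`C/[N:2]=[CH:4]/[O:1][C:7](=O)c1ccccc1>>C[N:2]([CH:4]=[O:1])[C:7](=O)c1ccccc1`

`C/[N:2]=[CH:4]/[O:1][C:7](=O)C1CCCC1>>C[N:2]([CH:4]=[O:1])[C:7](=O)C1CCCC1`

The pair shown is made of two reactions of a single class: each time, from left to right as drawn, a Mumm rearrangement.

In both the phenyl member and the cyclopentyl member, the labelled atoms are the same four: N2, C4, O1 and C7. On each left-hand side, N2 carries a methyl group and is double-bonded to C4, a carbon with one hydrogen; C4 is singly bonded to O1, and O1 to the carbonyl carbon C7. Each right-hand side is a single molecule, an isomer of its left-hand side, in which N2 has three single bonds: to the methyl carbon, to C4 and to C7. The new bond N2-C7 forms, and O1-C7 is lost. C4-O1 rises to a double bond and C4-N2 drops to a single bond, which makes C4 a formyl carbon with O1 as its oxygen. The one group that is changed is the substituent on C7. The phenyl member carries a six-membered carbon ring, the cyclopentyl member a saturated five-membered carbon ring. On both sides of each reaction, this ring is bonded through one ring carbon directly to C7, an atom whose bonds change; that ring carbon stands two bonds from O1 on the left-hand side and two bonds from N2 on the right-hand side.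

Two reaction energies within 1.0 kcal/mol of each other are too close to call; otherwise the more negative one is named as the lower; for both members the reaction energy is taken between the reactant and the product, each at its lowest located minimum, right-hand side less left-hand side; the structures of reactants and products were optimised once, at B3LYP-D3(BJ)/def2-SVP, and their harmonic frequencies come from that level too; the four reaction energies are computed at B3LYP-D3(BJ)/def2-SVP for the gas phase; in the free energies the temperature is 298.15 K and each molecule is an ideal gas at 1 atm.

The reaction energies in electronic energy are -19.6 kcal/mol (the phenyl member) and -21.5 kcal/mol (the cyclopentyl member): the cyclopentyl member is lower in reaction energy by 1.9 kcal/mol.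

In free energy the phenyl member shows a reaction energy of -18.2 kcal/mol, the cyclopentyl member one of -19.2 kcal/mol: too close to call, the difference being 1.0 kcal/mol.

Run the cyclopentyl member's reaction forwards and the phenyl member's backwards, on paper: the energy of that exchange is the cyclopentyl member's reaction energy less the phenyl member's.

From electronic energy to free energy, +1.4 kcal/mol is the shift of the phenyl member's reaction energy and +2.3 kcal/mol that of the cyclopentyl member's; that takes the difference from -1.9 kcal/mol to -1.0 kcal/mol: a change of 0.9 kcal/mol.

In this class, where 141 pairs of 117 reactions are counted, the median shift of a reaction energy is 1.6 kcal/mol in size, the median change of a difference 0.6 kcal/mol; eight in ten differences change by 1.0 kcal/mol or less; 100 pairs can be ranked in electronic energy, and in free energy the ranking is unchanged in 95, reversed in none and lost, as too close, in 5; this pair is one of the pairs counted for the class.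

Given a further pair from this class, the difference in free energy can be put equal to the one in electronic energy, a rule that is off by 1.0 kcal/mol or less eight times out of ten; the ranking is kept in 95 of 100 ranked pairs; for a single reaction energy the median shift is 1.6 kcal/mol: at least twice a difference's 0.6 kcal/mol; what is measured is the change of the kind of energy, not the error of the harmonic treatment.

The rule, applied to this pair, misses by 0.9 kcal/mol, within the 1.0 kcal/mol allowed; the ranking that can be given in electronic energy, with the cyclopentyl member lower, is too close to call in free energy.

How often such an estimate holds was counted on some computed cases of the class; for further cases it may hold less often.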